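`CC(=O)O[C:7]1=[CH:6][C:4](=O)[C@H:5]1C#N`

The bonds at issue are C4-C5, C4-C6, C7-C5 and C6-C7, all between the four ring carbons of the reactant in `CC(=O)O[C:7]1=[CH:6][C:4](=O)[C@H:5]1C#N>>CC(=O)O/[C:7]([CH:6]=[C:4]=O)=[CH:5]\C#N`. As drawn, from left to right, this step is an electrocyclic ring opening of a cyclobutenone to a vinylketene. The reactant `CC(=O)O[C:7]1=[CH:6][C:4](=O)[C@H:5]1C#N` has a four-membered carbocycle made up of C4, C5, C6 and C7, with its ring double bond between C6 and C7. C4 is the ring carbonyl carbon, joined to C5 and C6. C5 is a stereocentre bearing one hydrogen and the cyano group, and it is also joined to C7. C6 bears one hydrogen, and C7 bears the acetate group through its single-bonded oxygen. One bond has to be broken and none is made: C4-C5 breaks, and the ring opens. C4-C6 rises to a double bond, C7-C5 rises to a double bond, and C6-C7 drops to a single bond. In the open chain `CC(=O)O/[C:7]([CH:6]=[C:4]=O)=[CH:5]\C#N`, C4 is the ketene carbon, doubly bonded to its oxygen and to C6, and C5 bears the cyano group on a new double bond to C7. On geometries from B3LYP-D3(BJ)/def2-SVP throughout: electronic energies in the gas phase, with barriers from the minimum at the reactant end of the path. From M06-2X/def2-TZVP to ωB97M-V/def2-TZVP this step's barrier goes from 18.8 kcal/mol to 19.6 kcal/mol: by +0.8 kcal/mol. Among the 96 steps of its class computed alike the median move is +0.9 kcal/mol; between +0.6 kcal/mol and +1.5 kcal/mol lie eight of ten: this step lies inside that span. What carries over to a next step computed alike is the barrier at M06-2X/def2-TZVP plus the class's median, with an allowance of 0.6 kcal/mol, as an estimate of the barrier at ωB97M-V/def2-TZVP: of the steps counted, eight of ten or more bear that out. This step's own barriers, 18.8 kcal/mol at M06-2X/def2-TZVP and 19.6 kcal/mol at ωB97M-V/def2-TZVP, differ by 0.8 kcal/mol; with the median added the sum reads 19.7 kcal/mol and misses by 0.1 kcal/mol: within the allowance. The 96 steps counted include this step.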